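Which bonds have to be made and broken when you take this molecule apart: `CC(C)[C:8]1=[CH:7][CH:3]=[CH:4][S:1][C:9]1(C)C>>CC(C)[C:8](/[CH:7]=[CH:3]\[CH:4]=[S:1])=[C:9](C)C`? The step drawn here, read from left to right, is a six-electron ring opening of a 2H-thiopyran, in which the bond from sulfur to the saturated ring carbon breaks, to an open-chain thiocarbonyl compound with a cis middle double bond. You can read the answer off the labels: S1-C9 is the one bond that breaks, and no pair of atoms gains a new bond that was absent in the reactant. What are you starting from? The reactant is a six-membered ring of S1, C4, C3, C7, C8 and C9. Two double bonds are drawn in it, C8-C7 and C3-C4, with the single bond C7-C3 between them. C7, C3 and C4 each bear one hydrogen. C8 carries an isopropyl group, and its ring neighbour C9 carries two methyl groups and is bonded to S1. What is new in the product? The chain is open: S1-C4, C7-C3 and C9-C8 each rise to a double bond, while C8-C7 and C3-C4 each drop to a single bond. S1 now ends the chain, bonded to C4 alone, and C9 is one end of a tetrasubstituted double bond. B3LYP-D3(BJ)/def2-SVP, gas phase, for energies, geometries and harmonic frequencies alike; in this class one molecule passes through the saddle point, and both barriers count from the reactant at its lowest located minimum. Zero-point energy is what a molecule's vibrations keep at absolute zero; a barrier takes in its change from starting point to saddle point. With zero-point energy the barrier of this step reads 21.2 kcal/mol, in electronic energy 22.6 kcal/mol: they differ by the correction, -1.4 kcal/mol. 53 of this class's steps give a median correction of -1.4 kcal/mol; their middle four fifths span -1.5 kcal/mol to -1.2 kcal/mol; the step told here lies inside that range. With only the electronic barrier of a further step in hand: take off 1.4 kcal/mol, keep 0.2 kcal/mol as margin; at least four of five counted steps lay inside. Applied here the rule yields 21.2 kcal/mol, the calculation 21.2 kcal/mol; that leaves 0.0 kcal/mol, which is inside the margin. On the same geometries the more reliable ωB97M-V/def2-TZVP gives this step an electronic barrier of 30.9 kcal/mol.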